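`CC[C@@:8]1(c2cc(F)cc(F)c2)[CH2:7][C:2](=O)[O:1]1>>CC[C:8](c1cc(F)cc(F)c1)=[O:1].O=[C:2]=[CH2:7]`

`CC[C@@:8]1(CC(=O)OC)[CH2:7][C:2](=O)[O:1]1>>CC[C:8](CC(=O)OC)=[O:1].O=[C:2]=[CH2:7]`

The two reactions shown share their class: either one, taken from left to right as drawn, is a [2+2] cycloreversion of a beta-lactone to a ketene and a carbonyl compound.

The 3,5-difluorophenyl member carries a 3,5-difluorophenyl group on C8 where the (methoxycarbonyl)methyl member carries a (methoxycarbonyl)methyl group; that is the one change between the two structures. The left-hand side of each reaction is one molecule with a four-membered ring. The ring runs from O1 through C2, C7 and C8 back to O1, and C2 bears a carbonyl oxygen outside the ring. The right-hand side of each reaction is two separate molecules, a ketone and ketene. The ketone contains C8 and O1, and the ketene contains C2 and C7. In both reactions, C7-C8 breaks and O1-C2 breaks, and the ring is gone. C7-C2 rises to a double bond, and C8-O1 rises to a double bond. The changed group stands directly on C8, an atom whose bonds change, on each side of each reaction: on the left C8 is a ring atom, and on the right it is the carbonyl carbon of the ketone. In the 3,5-difluorophenyl member, a carbon of the benzene ring is bound to C8, and the two fluorine atoms lie further off. In the (methoxycarbonyl)methyl member, a methylene carbon is bound to C8, and the ester group lies further off.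

The reaction energies compared are electronic ones, from the single level B3LYP-D3(BJ)/def2-SVP; structures are not part of the comparison: reactants and products are the gas-phase ones in both media; right-hand side less left-hand side, taken between the separate, relaxed molecules of the two sides: that is either member's reaction energy; reaction energies are ranked with their signs, the more negative being the lower, and not ranked at 1.0 kcal/mol or less apart.

The 3,5-difluorophenyl member's reaction energy in the gas phase amounts to 26.3 kcal/mol, the (methoxycarbonyl)methyl member's to 29.4 kcal/mol, so that the 3,5-difluorophenyl member lies 3.1 kcal/mol lower.

The 3,5-difluorophenyl member has a reaction energy of 26.4 kcal/mol in a conductor-like polarizable continuum model of toluene, the (methoxycarbonyl)methyl member one of 29.6 kcal/mol; the difference comes to 3.2 kcal/mol, and the lower value belongs to the 3,5-difluorophenyl member.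

Run the (methoxycarbonyl)methyl member's reaction forwards and the 3,5-difluorophenyl member's backwards, on paper: the energy of that exchange is the (methoxycarbonyl)methyl member's reaction energy less the 3,5-difluorophenyl member's.

The step from the gas phase to the conductor-like model of toluene changes the reaction energy of the 3,5-difluorophenyl member by +0.1 kcal/mol and that of the (methoxycarbonyl)methyl member by +0.2 kcal/mol; the difference reads +3.1 kcal/mol in the gas phase and +3.2 kcal/mol in the conductor-like model of toluene and so changes by 0.1 kcal/mol.

The count for this class covers 170 pairs built from 138 reactions: signs aside, the median is 0.2 kcal/mol for a reaction energy's shift and 0.2 kcal/mol for a difference's change, and 0.5 kcal/mol bounds the change in eight pairs out of ten; a lower member can be named in the gas phase in 136 pairs: in the conductor-like model of toluene the same member is lower in 135, the other in none, and the call is too close in 1; the pairs counted for the class include this pair.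

For one more pair from the class, no correction is applied: the difference in the gas phase is taken over in the conductor-like model of toluene, and eight times out of ten that misses by 0.5 kcal/mol or less; the ranking is kept in 135 of 136 ranked pairs; here the difference is no steadier than a single reaction energy, whose median shift is 0.2 kcal/mol against 0.2 kcal/mol; the 0.5 kcal/mol reflects how the differences scatter, not how accurate the continuum model is.

Held against that rule, this pair's difference changes by 0.1 kcal/mol, within the rule's 0.5 kcal/mol; in the gas phase as in the conductor-like model of toluene, the lower reaction energy belongs to the 3,5-difluorophenyl member.

How often such an estimate holds was counted on some computed cases of the class; for further cases it may hold less often.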